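Which bonds change in the step `CC(C)C[C:3]1=[CH:5][CH2:6][C:8](=[O:1])[CH2:9]1>>CC(C)C[C:3]([CH:5]=[CH2:6])=[CH2:9].[C-:8]#[O+:1]`, and how high is its barrier?

The reactant `CC(C)C[C:3]1=[CH:5][CH2:6][C:8](=[O:1])[CH2:9]1` is a five-membered ring built from C3, C5, C6, C8 and C9. C8 is the carbonyl carbon, doubly bonded to O1, and its two ring neighbours are the methylene carbons C6 and C9. C3 carries the isobutyl group and shares the ring's carbon-carbon double bond with C5, which bears one hydrogen. C9 joins C3 to the carbonyl carbon, and C6 joins C5 to it, so one methylene stands between each end of the double bond and C8.

Now read the products. One product, `[C-:8]#[O+:1]`, is carbon monoxide, and it holds C8 and O1 alone. C8 has therefore lost both of its ring neighbours: C6-C8 breaks and C9-C8 breaks. No bond forms anywhere in this step, and no hydrogen changes its atom. The four carbons left behind make an open chain, C9, C3, C5, C6, which is the diene `[CH2:6]=[CH:5][C:3](=[CH2:9])CC(C)C`. Each freed methylene end has to find a partner within that chain. C6-C5 rises to a double bond, C3-C9 rises to a double bond, and C5-C3 drops to a single bond. The ring's one double bond has thus given way to two double bonds at the ends of the chain, with a single bond between them. The isobutyl group stays on C3, an inner carbon of the diene. C8-O1 is drawn double in the ketone and triple in carbon monoxide, where formal charges appear, minus on C8 and plus on O1. One ring molecule has become two molecules.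

What remains is the height of the saddle point between these two ends.

Energies are electronic, at B3LYP-D3(BJ)/def2-SVP; the barrier is counted from the minimum at the reactant end of the path; each number in a solvent rests on single points at the gas-phase geometries and is set against the gas phase; 0.5 kcal/mol or less counts as about the same.

In the calculation, the loss of carbon monoxide from the ring carries a barrier of 52.9 kcal/mol in the gas phase.

With the conductor-like model, acetonitrile raises the barrier by 2.3 kcal/mol; toluene raises it by 1.3 kcal/mol.

With SMD, acetonitrile raises the barrier by 4.1 kcal/mol; toluene raises it by 3.2 kcal/mol.

The two continuum models part most for toluene: SMD gives a barrier 1.9 kcal/mol higher than the conductor-like model.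

The charges are IAO charges.

The labelled atoms are the ring carbons C3, C5, C6, C8 and C9 and the carbonyl oxygen O1; at them C6-C8 and C9-C8 break, C6-C5 and C3-C9 rise to double bonds, C5-C3 drops to a single bond, and C8-O1 turns from the double bond of the ketone into the triple bond of carbon monoxide.

Signs aside, the labelled atoms bear 0.39 e less charge at the transition state than at the reactant end of the path.

In every 100 steps computed alike whose labelled atoms bear over 0.10 e less charge, signs aside, at the transition state, acetonitrile in the conductor-like model lowers the barrier in 31, raises it in 32 and leaves it about the same in 37: this step belongs to the 32 with the higher barrier; in SMD acetonitrile raises this step's barrier.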